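The forecaster could see the structures of the step, the bonds that change, the level of theory and the medium. It could see no number of the calculation, whether energy, length or bond order.

The step as drawn is `CO[C:4]1=[CH:1][C@H:9]2[O:11][C:8](=O)[C@@H:7]1[C:6](C)=[C:2]2SC>>CO[c:4]1[cH:1][cH:9][c:2](SC)[c:6](C)[cH:7]1.O=[C:8]=[O:11]`.

As drawn, from left to right, this step is a retro-Diels-Alder loss of carbon dioxide from the bicyclic adduct of a 2-pyrone and an alkyne.

What do the structures show? The reactant holds a six-membered carbocycle of C4, C1, C9, C2, C6 and C7. A bridge of O11 and C8 spans that ring from C9 to C7, and C8 also carries a carbonyl oxygen. C7 is thus bonded to C4, C6 and C8, while C9 is bonded to C1, C2 and O11. A methoxy group stands on C4, a methyl group on C6 and a methylthio group on C2. C4-C1 and C6-C2 are drawn as double bonds. Two bonds break, C7-C8 and C9-O11. The bridge leaves as carbon dioxide, and the carbocycle is left as a benzene ring.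

What would the climb cost? The forecaster reasoned that the new benzene ring would lower the cost of cleaving two sigma bonds. The forecaster expected that gain to set the height of the barrier.

How long would the two bonds be at the transition state? The forecaster thought that the carbon-oxygen bond would tend to stretch ahead of the carbon-carbon bond. The forecaster mistakenly reasoned that the methoxy group on C4 would push electron density toward C7 and help C7 release the carboxyl fragment; in the reactant that group donates through the double bond to C1, not to the saturated C7. The forecaster concluded that the two bonds would be comparably elongated. It expected C7-C8 to be the longer of the two because C7-C8 should start from a longer equilibrium length.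

What would the transition state look like? The forecaster pictured it as central. It reasoned that both bonds would have to stretch before the new ring could be established.

How much energy is at stake? The level is ωB97M-V/def2-TZVP//B3LYP-D3(BJ)/def2-SVP in the gas phase and the energies are given in electronic energy, unless something else is named; a barrier is counted from the minimum at the reactant end of the path. The calculation gives a reaction energy in electronic energy between the minima at the two ends of the path at ωB97M-V/def2-TZVP//B3LYP-D3(BJ)/def2-SVP in the gas phase that comes to -41.8 kcal/mol. The path runs in one stage, over a saddle point with a single imaginary frequency of 471i cm-1. The climb to that saddle point comes out as a 17.8 kcal/mol barrier in electronic energy above the minimum at the reactant end of the path at ωB97M-V/def2-TZVP//B3LYP-D3(BJ)/def2-SVP in the gas phase. The blind forecast of 27.0 kcal/mol for the barrier in electronic energy above the minimum at the reactant end of the path at ωB97M-V/def2-TZVP//B3LYP-D3(BJ)/def2-SVP in the gas phase lies 9.2 kcal/mol over the calculated value.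

The bond that ties C7 to the carbonyl carbon comes next. The optimised structures have C7-C8 at 1.55 Å at the reactant end of the path and C7-C8 at 1.71 Å at the transition state. The forecast of 2.15 Å for C7-C8 is 0.44 Å longer than the calculated value.

What of the carbon-oxygen bond? Along the path the structures run from C9-O11 at 1.47 Å at the reactant end of the path to C9-O11 at 1.96 Å at the transition state. The forecast of 2.05 Å for C9-O11 is 0.09 Å longer than the calculated value and counts as a hit. The guess that C7-C8 would be the longer bond at the transition state does not hold, and the two bonds are stretched less evenly than forecast.

How does the remaining skeleton look at the saddle point? Bond orders are Wiberg bond orders in the IAO basis and charges are IAO charges, at B3LYP-D3(BJ)/def2-SVP. Inside the ring the computed structure has C4-C1 with a bond order of 1.54 at the transition state and C6-C2 with a bond order of 1.64. The ring bonds around C7 show C7-C4 with a bond order of 1.06 and C7-C6 with a bond order of 1.05, and those around C9 show C1-C9 with a bond order of 1.22 and C9-C2 with a bond order of 1.13. The leaving fragment has O11-C8 with a bond order of 1.40.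

How far have the two breaking bonds come? The bond order of C7-C8 at the transition state, 0.70, is larger than that of C9-O11, 0.42. C7-C8 has made 23% of its change in bond order at the transition state, and C9-O11 has made 52% of its change in bond order. At the transition state, C9-O11 is further along than C7-C8, and along the path C9-O11 changes before C7-C8. The motion at the saddle point tells the same bonds apart: of the stretching of the two breaking bonds in the imaginary mode, C9-O11 makes up 67%. The two breaking bonds have made 38% of their change in bond order on average at the transition state. The blind forecast that the transition state would be central does not hold: the transition state is early.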